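Question: for the step `C[C:8]1([CH3:1])N[C:7]1=O.C[N:3]=[CH2:6]>>C[NH:3][CH2:6][C:7](=O)N[C:8](C)=[CH2:1]`, how high is the barrier at each of four levels of theory when all structures come from one optimisation?

Answer. Two bonds have to be made. C6-C7 forms between the methylene carbon of `[CH2:6]=[N:3]C` and the carbonyl carbon of `C[C:8]1([CH3:1])N[C:7]1=O`, and N3-H1 forms at the imine nitrogen. Two bonds have to be given up. C8-C7 breaks, which opens the three-membered ring of `C[C:8]1([CH3:1])N[C:7]1=O`, and C1-H1 breaks at one of the two methyl groups on C8. In the drawn product `[CH2:1]=[C:8](C)N[C:7](=O)[CH2:6][NH:3]C`, C8-C1 rises to a double bond, and C6-N3 drops to a single bond. The hydrogen H1 therefore travels from the methyl carbon C1 to the nitrogen N3, while C7 exchanges its partner C8 for C6. At the saddle point the reacting atoms form a ring of six atoms: C1, H1, N3, C6, C7 and C8.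

The saddle point and the minima on both sides of it were optimised at B3LYP-D3(BJ)/def2-SVP in the gas phase; each further level is a single point on those structures. What is open is this: how high is the climb at the level of the optimisation, what do the three further levels make of it, and by how much does each differ from the starting value?

A convention comes before any energy: what follows is electronic energy at B3LYP-D3(BJ)/def2-SVP in the gas phase wherever nothing else is named, with each barrier counted from the separated molecules.

Taking the levels by name, the barrier in electronic energy above the separated molecules in the gas phase, always with the saddle point and the minima on both sides as optimised at B3LYP-D3(BJ)/def2-SVP, comes to 41.7 kcal/mol at B3LYP-D3(BJ)/def2-SVP, 48.5 kcal/mol at B3LYP/def2-SVP, 52.5 kcal/mol at M06-2X/def2-TZVP and 53.1 kcal/mol at ωB97M-V/def2-TZVP.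

The pair that shares one basis set is distinguished by the dispersion term alone: at B3LYP-D3(BJ)/def2-SVP, in electronic energy, the D3(BJ) dispersion term lowers the barrier, counted from the separated molecules, by 6.8 kcal/mol.

Next come the two single points with the triple-zeta basis set. Set against B3LYP-D3(BJ)/def2-SVP, M06-2X/def2-TZVP//B3LYP-D3(BJ)/def2-SVP raises the barrier, counted from the separated molecules, by 10.9 kcal/mol, both in electronic energy in the gas phase. Set against B3LYP-D3(BJ)/def2-SVP, ωB97M-V/def2-TZVP//B3LYP-D3(BJ)/def2-SVP raises the barrier, counted from the separated molecules, by 11.4 kcal/mol, both in electronic energy in the gas phase.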